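Which bonds have to be made and broken in the step `C[C:7]#[N+:4][S-:3].C[C:1](C)=[CH:5]c1ccoc1>>C[C:7]1=[N:4][S:3][C:1](C)(C)[C@H:5]1c1ccoc1`?

The step drawn here, read from left to right, is a 1,3-dipolar cycloaddition of a nitrile sulfide to an alkene.

Two bonds form, C7-C5 and S3-C1, and none breaks: C7-N4, drawn triple in the nitrile sulfide, ends as a double bond, and the double bond C5-C1 drops to a single bond. In the nitrile sulfide, C7 bears a methyl group, N4 carries the formal positive charge, and S3, bonded to N4, carries the formal negative charge. In the alkene, C1 bears two methyl groups, while C5 bears one hydrogen and a furan ring, attached through a ring carbon one atom removed from the ring oxygen. The product is a neutral five-membered ring that holds one nitrogen atom and one sulfur atom next to each other. C5 is a stereocentre in the product, drawn with one configuration.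

One level serves throughout, B3LYP-D3(BJ)/def2-SVP, and the energies are electronic; as its zero a barrier has the separated molecules; nothing was optimised in a solvent model: the gas-phase geometries are kept, and the energy in such a model is computed on them as they are. For this step a barrier of 6.6 kcal/mol in the gas phase stands beside one of 8.8 kcal/mol in a conductor-like polarizable continuum model of toluene: a change of +2.2 kcal/mol. With 570 steps of this class counted, a median shift of +1.4 kcal/mol is found, and a span of +0.9 kcal/mol to +2.3 kcal/mol for eight of ten; this step belongs to those counted and lies within that span. For a further step that belongs to this class, the class's rule gives that step's barrier in the conductor-like model of toluene as the one in the gas phase plus 1.4 kcal/mol, plus or minus 0.9 kcal/mol, the span's greatest distance from the median; the margin takes up the spread of the shift: how near a continuum model comes to a real solvent is another matter; at 0.9 kcal/mol the margin is over half of the median's 1.4 kcal/mol: the rule says which way the barrier shifts rather than how far. Taking this step as the case, 6.6 kcal/mol plus 1.4 kcal/mol is 8.0 kcal/mol; computed in the conductor-like model of toluene, the barrier is 8.8 kcal/mol, and that leaves 0.8 kcal/mol, inside the margin; the barrier in the gas phase, left as it is, lies 2.2 kcal/mol from the value computed in the conductor-like model of toluene.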